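Read off the drawn structures, the reaction is `C[N+:7](=[CH2:5])[N-:1]C(=O)C(F)(F)F.Brc1ccc([C:4]#[CH:2])cc1>>C[N:7]1[CH2:5][C:4](c2ccc(Br)cc2)=[CH:2][N:1]1C(=O)C(F)(F)F`. As drawn, from left to right, this step is a 1,3-dipolar cycloaddition of an azomethine imine to an alkyne. In the azomethine imine `[CH2:5]=[N+:7](C)[N-:1]C(=O)C(F)(F)F`, N7 carries a methyl group and a formal positive charge and is joined by a double bond to C5, a methylene end with two hydrogens. Its neighbour N1 carries a formal negative charge and a carbonyl group whose carbon bears a trifluoromethyl group. In the alkyne `[CH:2]#[C:4]c1ccc(Br)cc1`, C2 is the terminal carbon and carries one hydrogen, whereas C4 carries a benzene ring with a bromine atom para to the triple bond. Two new bonds must form: C5-C4 forms between the methylene end and the alkyne carbon bearing the aryl group, and N1-C2 forms between the acylated nitrogen and the terminal carbon. C5-N7 drops to a single bond. C4-C2, a triple bond in the alkyne, is a double bond in the product `C[N:7]1[CH2:5][C:4](c2ccc(Br)cc2)=[CH:2][N:1]1C(=O)C(F)(F)F`. The formal charges on N7 and N1 are absent from the product as drawn. That product is a five-membered ring with two adjacent nitrogen atoms, and its carbon-carbon double bond bears the aryl group. A barrier is counted from the separated molecules; all barriers rest on electronic energies from B3LYP-D3(BJ)/def2-SVP; no structure was relaxed in a solvent model: each such model acts on the gas-phase geometries as they are. This step's barrier stands at 11.2 kcal/mol in a conductor-like polarizable continuum model of acetonitrile and at 10.5 kcal/mol in the SMD (solvation model based on density) continuum model of acetonitrile, a shift of -0.7 kcal/mol with the change of model. With 207 steps of this class counted, the shifts centre on a median of -0.7 kcal/mol, with eight of ten inside -1.3 kcal/mol to -0.3 kcal/mol; this step belongs to those counted and lies within that span. Turning to a further step of this class, the barrier in the conductor-like model of acetonitrile less 0.7 kcal/mol serves as the estimate of the one in the SMD model of acetonitrile, plus or minus 0.6 kcal/mol, the farthest that the span runs from its median; no error of a continuum model is in that margin, only the spread of the shift; with 0.6 kcal/mol of margin on 0.7 kcal/mol, eight cases of ten share the sign of the shift, while its size runs from -1.3 kcal/mol to -0.3 kcal/mol. Put to this step, the rule gives 11.2 kcal/mol less 0.7 kcal/mol, or 10.5 kcal/mol: to the tenth the barrier computed in the SMD model of acetonitrile; with nothing taken off the gap would be 0.7 kcal/mol.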